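Question: which bonds change in the step `CO[C@H:6]([CH:1]=[CH2:9])[O:3][C:2]#[N:5]>>CO/[CH:6]=[CH:1]/[CH2:9][N:5]=[C:2]=[O:3]`, and how high is its barrier?

Answer: N5-C9 has to be made and O3-C6 has to be broken. These are the two bonds that form or break; the four remaining changes are changes of bond order between atoms that stay joined.

The reactant is `[CH2:9]=[CH:1][C@@H:6](OC)[O:3][C:2]#[N:5]`. Its carbon C6 bears a hydrogen, a methoxy group, a vinyl group made up of C1 and C9, and the oxygen O3 of a cyanate group. Reading along the backbone, C9 is double-bonded to C1, C1 is singly bonded to C6, C6 is singly bonded to O3, O3 is singly bonded to C2, and C2 is triple-bonded to N5. The two ends of this chain are the terminal methylene carbon C9 and the nitrogen N5, and the new bond joins exactly these two atoms.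

Counting the bonds at each atom gives the rest. C6 gives up O3, and C6-C1 rises to a double bond. C1-C9 drops to a single bond, and C9 takes up N5. At the other end of the chain, C2-O3 rises to a double bond, and N5-C2, a triple bond in the reactant as drawn, is a double bond in the product.

The product is `CO/[CH:6]=[CH:1]/[CH2:9][N:5]=[C:2]=[O:3]`, an isomer of the reactant. It carries an isocyanate group, with N5 bonded to C9 and C2 standing between N5 and O3. The methoxy group stays on C6, which is a stereocentre in the reactant as drawn and an alkene carbon in the product, and the new carbon-carbon double bond is drawn trans. At the saddle point the reacting atoms C9, C1, C6, O3, C2 and N5 form a ring of six atoms, with N5-C9 and O3-C6 both among its edges.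

No structure was relaxed in a solvent: each number there rests on single points at the gas-phase geometries and is set against the gas phase; energies are electronic, at B3LYP-D3(BJ)/def2-SVP, the barrier counted from the minimum at the reactant end of the path; 0.5 kcal/mol or less counts as about the same. The calculation gives the step a barrier of 7.5 kcal/mol in the gas phase. In the conductor-like model acetonitrile lowers the barrier by 4.4 kcal/mol and toluene lowers it by 2.3 kcal/mol. In SMD acetonitrile lowers the barrier by 5.0 kcal/mol and toluene lowers it by 2.6 kcal/mol. For acetonitrile SMD leaves the barrier 0.6 kcal/mol below the conductor-like model's, the larger of the two gaps between the models. Charges are IAO charges. The labelled atoms are the backbone atoms C9, C1, C6, O3, C2 and N5 as drawn in the reactant, and at them N5-C9 forms, O3-C6 breaks, C2-O3 and C6-C1 rise to double bonds, C1-C9 drops to a single bond, and N5-C2 goes from a triple to a double bond. At the transition state the labelled atoms bear 0.17 e more charge, signs aside, than at the reactant end of the path. Of every 100 steps computed alike whose labelled atoms bear over 0.10 e more charge, signs aside, at the transition state, acetonitrile in the conductor-like model lowers the barrier in 71, leaves it about the same in 20 and raises it in 9: this step is one of the 71 with the lower barrier; in SMD acetonitrile lowers this step's barrier.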